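Student: If I see only the drawn reactant and product of this rearrangement, how high a barrier and what kind of transition state would a careful reader of structures come up with, and what does the calculation give?

Tutor: On seeing the structures, the forecaster pictured the cyano group moving as one unit over the carbon-nitrogen double bond of the oxime, with four atoms arranged in a ring at the saddle point. Let me put the structures down before we go on. The reactant is `C/[C:1](C[O:6][C:4]#N)=[N:9]/O` and the product is `C[C@:1]1([N:9](O)[C:4]#N)C[O:6]1`. Set side by side, the two drawings say what has to change. N9-C4 forms, C1-O6 forms and closes a three-membered ring, and O6-C4 breaks. The atoms O6, C4, N9 and C1 make up the ring of four atoms at the transition state.

Now the reasoning. The forecaster thought that the lone pair on N9 would attack C4 while the bond from C4 to O6 stretched. It reasoned that the cyano group would keep C4 open to that attack, and that the same group would steady the negative charge building on O6. Against this, the forecaster argued that a small oxygen ring in the product should cost energy, and that the oxime should give up its conjugation. It also judged a four-centre transfer to be geometrically tight, so the barrier was expected to stand above those of ordinary cycloadditions. On the look of the transition state, the forecaster reasoned that making and breaking at C4 would balance, with N9 expected to arrive as O6 departs. From that it concluded that the transition state should be central. Both bonds at C4 were expected to be stretched beyond ordinary single-bond lengths there, and the forecaster thought the breaking one would be the longer of the two.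

Then the geometry of the saddle point. The calculation gives lengths of 1.53 Å for N9-C4 and 1.88 Å for C1-O6 and 1.54 Å for O6-C4 at the transition state. To ask how much each bond has changed we need a yardstick: by bond order is meant the Wiberg bond order in the IAO basis, by charge the IAO charge, at B3LYP-D3(BJ)/def2-SVP on the data set's geometries. At the carbon that changes hands, the calculation gives a bond order of 0.81 for N9-C4 at the transition state and a bond order of 0.68 for O6-C4. For the ring-closing contact it gives a bond order of 0.41 for C1-O6. On how much of its change each has made: N9-C4 has made 69% of its change in bond order, and O6-C4 has made 40% of its change in bond order. By this measure, making at C4 runs ahead of breaking, where the forecaster had expected the two to balance. For the oxygen ring, C1-O6 has made 41% of its change in bond order. Averaged, the three forming and breaking bonds have made 50% of their change in bond order on average.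

Now the energies, and a word on conventions: the level is B3LYP-D3/TZVP in the gas phase and the energies are given in electronic energy, unless something else is named; a barrier is counted from the reactant as the data set optimised it on its own. The energies are the RGD1 data set's own, at B3LYP-D3/TZVP; the set assigned the saddle point to this reaction with a trained classifier and reports no path followed from it at a DFT level; bond orders and charges are ours, at B3LYP-D3(BJ)/def2-SVP on the data set's geometries. For the forward direction the calculation gives an 84.3 kcal/mol barrier in electronic energy at B3LYP-D3/TZVP in the gas phase (above the reactant as the data set optimised it on its own). Between the two sides it gives a reaction energy of 17.6 kcal/mol in electronic energy at B3LYP-D3/TZVP in the gas phase (between the molecules of the two sides, each as the data set optimised it on its own). For the way back it gives a 66.7 kcal/mol reverse barrier in electronic energy at B3LYP-D3/TZVP in the gas phase (above the product as the data set optimised it on its own).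

That leaves the verdicts, item by item. On the barrier: the blind forecast of 45.0 kcal/mol for the barrier in electronic energy at B3LYP-D3/TZVP in the gas phase (above the reactant as the data set optimised it on its own) was 39.3 kcal/mol too low. On the position of the transition state: the blind forecast that the transition state would be central holds: the transition state is central. On the forming bond at C4: the blind forecast of 1.80 Å for N9-C4 at the transition state was 0.27 Å too long. On the breaking bond at C4: the forecast of 1.90 Å for O6-C4 was 0.36 Å too long.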